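Which bonds change between which labelled atoms in the step `CC(C)C[C:3](=[O:6])[Si:1](C)(C)C>>CC(C)C[C:3][O:6][Si:1](C)(C)C`, and what does each reacting atom carry on either side of it?

Si1-O6 forms and Si1-C3 breaks. The step drawn here, read from left to right, is a 1,2-shift of silicon from carbon to oxygen in an acylsilane.

In the reactant `CC(C)C[C:3](=[O:6])[Si:1](C)(C)C`, C3 is a carbonyl carbon with three partners: O6 through a double bond, Si1 through a single bond, and the methylene carbon of a chain. That methylene group leads on to a carbon bearing two methyl groups and one hydrogen. The chain is an isobutyl group. Si1 carries three methyl groups beside C3. O6 is a terminal oxygen, bonded to C3 alone.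

In the product `CC(C)C[C:3][O:6][Si:1](C)(C)C`, C3-O6 drops to a single bond. O6 has two partners, C3 and Si1, and stands as a bridge between carbon and silicon. Si1 carries its three methyl groups beside O6. C3 is bonded to the methylene carbon and to O6 alone, with no hydrogen and no formal charge. The product is a carbene.

The barriers told here are electronic energies, all at B3LYP-D3(BJ)/def2-SVP; the geometries are those optimised in the gas phase, and a solvent model enters by single-point energies on them; the zero of every barrier is the reactant at its lowest located minimum. This step's barrier is 37.0 kcal/mol in the gas phase and 38.7 kcal/mol in a conductor-like polarizable continuum model of acetonitrile; the shift with the change of medium is +1.7 kcal/mol. Taking the 105 counted steps of the class together, the barrier shifts by a median of +1.0 kcal/mol, in eight of ten steps by +0.2 kcal/mol to +1.7 kcal/mol; this step belongs to those counted and lies at the upper edge of that span. When a further step of the class is taken up, the estimate of the barrier in the conductor-like model of acetonitrile is the value in the gas phase plus 1.0 kcal/mol, the margin being 0.8 kcal/mol (so far does the span reach from its median); no error of a continuum model is in that margin, only the spread of the shift; with 0.8 kcal/mol of margin on 1.0 kcal/mol, eight cases of ten share the sign of the shift, while its size runs from +0.2 kcal/mol to +1.7 kcal/mol. This step's barrier by the rule is 37.0 kcal/mol plus 1.0 kcal/mol, which is 38.0 kcal/mol; the calculation in the conductor-like model of acetonitrile gives 38.7 kcal/mol, and that leaves 0.7 kcal/mol, inside the margin; the barrier in the gas phase, left as it is, lies 1.7 kcal/mol from the value computed in the conductor-like model of acetonitrile. This step's gas-phase barrier is better taken from ωB97M-V/def2-TZVP, which on the same geometries gives 29.8 kcal/mol.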